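Reading the drawing of `C=[N:7][CH:2](O)[N:1]=[C:8]=O>>C=[N:7][C:8](=O)/[N:1]=[CH:2]/O`: C2 carries a hydroxyl group and a hydrogen, N7 carries a methylene end by a double bond, and N1 is the nitrogen of an isocyanate group whose carbon is C8.

A class here gathers steps in which the same bonds change; in this step a carbon-nitrogen bond forms, a carbon-nitrogen bond breaks, a carbon-nitrogen single bond becomes a double bond and a carbon-nitrogen double bond becomes a single bond; its fellow members are steps that start from one molecule, from a public data set, recomputed here. Membership goes by the changing bonds and by which of them share an atom, not by what else the molecule bears; the largest member has 10 non-hydrogen atoms.

Reactant and product hold the same atoms, so this is a rearrangement inside one molecule, and neither structure carries a formal charge. The reactant is an open-chain molecule of seven non-hydrogen atoms with C2 as its branch point, singly bonded to both N7 and N1. C8 is double-bonded to N1 and to its oxygen, and as drawn it has no bond to N7. Here C2-N7 breaks and N7-C8 forms, so N7 changes partner from C2 to C8. N1-C8 drops to a single bond and C2-N1 rises to a double bond. At the saddle point the reacting atoms N7, C2, N1 and C8 form a ring of four atoms. In the product C8 is a carbonyl carbon bearing N7 and N1, C2 bears the hydroxyl group and the hydrogen with N1 as its one nitrogen, and N7 stands between the methylene end and C8.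

In this class one molecule passes through the saddle point; its barriers here are measured from the minimum at the reactant end of the path, at B3LYP-D3(BJ)/def2-SVP, gas phase, on that level's own geometries and harmonic frequencies. Zero-point energy is what a molecule's vibrations keep at absolute zero; a barrier takes in its change from starting point to saddle point. With zero-point energy the barrier of this step reads 29.0 kcal/mol, in electronic energy 29.6 kcal/mol: they differ by the correction, -0.6 kcal/mol. Among 99 steps of this class the correction runs from -2.5 kcal/mol to -0.8 kcal/mol in four cases of five, with -1.6 kcal/mol as its median; the step told here lies over that range. To estimate a further step of this class, take 1.6 kcal/mol off its electronic barrier and expect to be within 0.9 kcal/mol, as for at least four in five counted steps. What the median correction gives here, 28.0 kcal/mol, misses the computed 29.0 kcal/mol by 1.0 kcal/mol: outside the margin.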